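Notes for later, on a step with no catalyst in it. The forecaster could see the structures, the bonds that change, the level and the medium. It could see no length, no charge and no energy of the calculation.

The reaction as drawn: `[C-:7]#[O+:3].[H]/N=[C:4](/C)[O:8]C>>[H]/N=[C:4](/C)[C:7](=[O:3])[O:8]C`. Partner A is `[C-:7]#[O+:3]`, which bears O3 and C7, and partner B is `[H]/N=[C:4](/C)[O:8]C`, which bears C4 and O8.

Reading the drawing first. In partner B, C4 carries a methyl group, the nitrogen and O8, and O8 carries a methyl group of its own. The nitrogen keeps its hydrogen and its double bond to C4 on both sides of the arrow. On the right, C7 stands between C4 and O8, with O3 still on it. C7-C4 and C7-O8 form, and C4-O8 breaks. C7-O3 is drawn triple on the left and double on the right. C7 bonds to two atoms that were bonded to each other, so C4, C7 and O8 make a ring of three atoms at the transition state, and C7-O3 lies outside that ring.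

The forecaster judged C4 a poor acceptor for the lone pair of C7 because of the nitrogen and oxygen on it. It reasoned that the methoxy oxygen would be a poor leaving group. It also reasoned that C4, C7 and O8 would have to squeeze into a tight triangle. The forecaster concluded that this step would be very hard to pass thermally. The forecaster expected C7-C4 and C4-O8 to be long and roughly balanced at the saddle point. It reasoned that making and breaking would advance together with no intermediate, and that the transition state would sit centrally along the path.

Now the calculation. The search ends on a structure with a single imaginary frequency of 629i cm-1. The optimised geometry has C7-C4 measuring 1.63 Å at the transition state. The forecast of 1.95 Å for C7-C4 is 0.32 Å longer than the calculated value. The other bond to check starts with C4-O8 measuring 1.37 Å at the reactant end of the path. Its counterpart in the optimised geometry is C4-O8 measuring 1.73 Å at the transition state. The forecast of 1.95 Å for C4-O8 is 0.22 Å longer than the calculated value. The third contact comes in by comparison: C4-O8 at the transition state, 1.73 Å, is shorter than C7-O8, 1.90 Å. The two new bonds arrive at C7-C4 measuring 1.52 Å at the product end of the path and C7-O8 measuring 1.34 Å.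

Lengths are one measure of progress, and bond orders are another. For the record, charges are IAO charges and bond orders are Wiberg bond orders in the IAO basis, at B3LYP-D3(BJ)/def2-SVP. The analysis has C7-C4 with a bond order of 0.72 at the transition state, C7-O8 with a bond order of 0.40 and C4-O8 with a bond order of 0.47. The carbonyl end shows C7-O3 with a bond order of 2.20. C7-C4 has made 76% of its change in bond order, while C7-O8 has made 36% of its change in bond order. C4-O8 has made 55% of its change in bond order, and the three forming and breaking bonds have made 56% of their change in bond order on average. The three bonds move with a synchronicity of 0.82 at the transition state. The blind forecast that the transition state would be central holds: the saddle point is central. Along the path the bonds change in one stage. As for the sequence, along the path C7-C4 changes before C7-O8.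

On the charges, partner A has given up 0.13 e of charge at the transition state, and partner B has taken up 0.13 e of charge at the transition state. C7 pairs a charge of 0.18 e on C7 at the reactant end of the path with a charge of 0.35 e on C7 at the transition state.

Energies come last in these notes. What follows is electronic energy at M06-2X/def2-TZVP on geometries from B3LYP-D3(BJ)/def2-SVP in the gas phase wherever nothing else is named, with each barrier counted from the complex of the two partners. Split into parts, the 0.6 kcal/mol of electronic energy to distort partner A, the 41.6 kcal/mol of electronic energy to distort partner B and the electronic interaction energy of 11.8 kcal/mol between them add up to the barrier of 54.0 kcal/mol in electronic energy above the separated molecules at B3LYP-D3(BJ)/def2-SVP in the gas phase. The electronic distortion energy of partner B at B3LYP-D3(BJ)/def2-SVP in the gas phase, 41.6 kcal/mol, is larger than that of partner A, 0.6 kcal/mol. The whole step comes out with a -11.1 kcal/mol reaction energy in electronic energy between the minima at the two ends of the path at M06-2X/def2-TZVP//B3LYP-D3(BJ)/def2-SVP in the gas phase. The climb itself is a barrier in electronic energy above the complex of the two partners at M06-2X/def2-TZVP//B3LYP-D3(BJ)/def2-SVP in the gas phase that comes to 65.9 kcal/mol. The blind forecast of 48.0 kcal/mol for the barrier in electronic energy above the complex of the two partners at M06-2X/def2-TZVP//B3LYP-D3(BJ)/def2-SVP in the gas phase lies 17.9 kcal/mol under the calculated value.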